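`COc1ccc([C:6](=[O:1])[N:9](C)[SiH3:3])cc1>>COc1ccc(/[C:6]([O:1][SiH3:3])=[N:9]\C)cc1`

`C[N:9]([SiH3:3])[CH:6]=[O:1]>>C/[N:9]=[CH:6]/[O:1][SiH3:3]`

As drawn, from left to right, either reaction is a 1,3-shift of a silyl group from nitrogen to oxygen.

One change separates the two structures: the group on C6, a 4-methoxyphenyl ring in the 4-methoxyphenyl member and a plain hydrogen in the hydrogen member. Everything else in the drawing is shared. Each reactant is an amide: C6 is the carbonyl carbon, double-bonded to O1 and single-bonded to N9, and N9 carries a methyl group and the silyl group, whose silicon is Si3. The hydrogen member starts from a formamide. The 4-methoxyphenyl member starts from a benzamide with a methoxy group on the ring carbon opposite the one attached to C6. In both reactions, Si3-O1 forms and Si3-N9 breaks. N9-C6 rises to a double bond, and C6-O1 drops to a single bond. Worth noting for my own use: the varied group sits directly on C6, so it is next to both N9 and O1, the two atoms that trade the silicon, and its own bond to C6 is neither made nor broken. The products are silyl imidates, with the methyl group on N9 and the silyl group on O1.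

The kind of energy and the medium stay the same throughout: electronic energy, in the gas phase; a barrier means, for both members, the height above the reactant at its lowest located minimum; gaps of 1.0 kcal/mol or less are left uncalled; one set of geometries, from B3LYP-D3(BJ)/def2-SVP, serves both levels.

For the 4-methoxyphenyl member the barrier at B3LYP/def2-SVP is 9.7 kcal/mol, for the hydrogen member it is 15.9 kcal/mol; between the two lies a gap of 6.2 kcal/mol, the 4-methoxyphenyl member being the lower.

The barriers at B3LYP-D3(BJ)/def2-SVP are 10.7 kcal/mol for the 4-methoxyphenyl member and 16.5 kcal/mol for the hydrogen member; between the two lies a gap of 5.8 kcal/mol, the 4-methoxyphenyl member being the lower.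

Between B3LYP/def2-SVP and B3LYP-D3(BJ)/def2-SVP the two barriers move by +1.0 kcal/mol (the 4-methoxyphenyl member) and +0.6 kcal/mol (the hydrogen member); the hydrogen member's barrier less the 4-methoxyphenyl member's makes a gap of +6.2 kcal/mol before the change and of +5.8 kcal/mol after, a move of 0.4 kcal/mol.

With 244 pairs of 171 reactions of this class counted, a single barrier moves by a median of 1.0 kcal/mol, the gap of a pair by a median of 0.2 kcal/mol, signs left aside; eight of ten gaps stay within 0.5 kcal/mol; the order that is called at B3LYP/def2-SVP, in 166 pairs, stands at B3LYP-D3(BJ)/def2-SVP in 157, is turned round in none and is too close to call in 9; the count takes in this pair too.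

Should a further pair of this class come up, the gap at B3LYP/def2-SVP carries over to B3LYP-D3(BJ)/def2-SVP as it is, within 0.5 kcal/mol in eight cases of ten; a barrier by itself moves by 1.0 kcal/mol in the median, at least twice as far as a gap (0.2 kcal/mol); the 0.5 kcal/mol comes from the spread of the gaps' moves and says nothing of the error of either level.

This pair's gap moves by 0.4 kcal/mol, within the allowance of 0.5 kcal/mol; the pair's order holds: the 4-methoxyphenyl member has the lower barrier at B3LYP/def2-SVP and at B3LYP-D3(BJ)/def2-SVP.

How often such an estimate holds was counted on some computed cases of the class; for further cases it may hold less often.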